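`FC(F)(F)[C:7]#[CH:3].C[B:1](Cl)[Cl:8]>>C[B:1](Cl)/[CH:3]=[C:7](/C(F)(F)F)[Cl:8]`

`CC(C)[C:7]#[CH:3].C[B:1](Cl)[Cl:8]>>CC(C)/[C:7](=[CH:3]/[B:1](C)Cl)[Cl:8]`

One class holds both reactions shown: taken from left to right as drawn, either one is a haloboration of an alkyne, boron and the halogen adding to one side over four centres.

The single change between the two structures is the group on C7: the trifluoromethyl member has a trifluoromethyl group there, the isopropyl member an isopropyl group. On the left-hand side of each reaction stand two molecules. One is a terminal alkyne, its triple bond running between C3, which carries a hydrogen, and C7, which carries the group. The other is a borane in which B1 holds a methyl group and two chlorine atoms, one of them Cl8. On the right-hand side of each reaction stands one molecule, an alkene. For both members, the right-hand side has two bonds that the left-hand side lacks, C3-B1 and C7-Cl8, and B1-Cl8 is gone. The triple bond C3-C7 drops to a double bond. As drawn, B1 and Cl8 stand on the same side of that double bond. The changed group sits directly on C7, an atom whose bonds change, on both sides of each reaction: on the left it is bonded to an alkyne carbon, on the right to the alkene carbon that also holds Cl8, with C3 as the next atom along.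

The reaction energies compared are electronic ones, for the gas phase; which member has the lower, that is the more negative, reaction energy is said only for differences above 1.0 kcal/mol; for both members the reaction energy is taken between the separate, relaxed molecules of the two sides, right-hand side less left-hand side; the structures of reactants and products were optimised once, at B3LYP-D3(BJ)/def2-SVP, and both levels use them.

Taken at B3LYP/def2-SVP, the reaction energy is -17.8 kcal/mol in the trifluoromethyl member's case and -15.2 kcal/mol in the isopropyl member's: the trifluoromethyl member is lower in reaction energy by 2.6 kcal/mol.

The trifluoromethyl member's reaction energy at B3LYP-D3(BJ)/def2-SVP amounts to -23.3 kcal/mol, the isopropyl member's to -21.9 kcal/mol; the trifluoromethyl member's reaction energy is the lower of the two, by 1.4 kcal/mol.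

On paper, the isopropyl member's reaction forwards and the trifluoromethyl member's backwards add up to an exchange, whose energy is the isopropyl member's reaction energy less the trifluoromethyl member's.

Between B3LYP/def2-SVP and B3LYP-D3(BJ)/def2-SVP the shifts in reaction energy are -5.5 kcal/mol for the trifluoromethyl member, -6.7 kcal/mol for the isopropyl member; the difference was +2.6 kcal/mol and becomes +1.4 kcal/mol: a change of 1.2 kcal/mol.

The count for this class covers 33 pairs built from 38 reactions: the median shift of a reaction energy is 6.6 kcal/mol in size, the median change of a difference 1.2 kcal/mol; eight in ten differences change by 1.8 kcal/mol or less; ranking is possible at B3LYP/def2-SVP for 25 pairs: at B3LYP-D3(BJ)/def2-SVP the ranking comes out the same in 21, opposite in none, too close to call in 4; this pair was itself counted.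

If the pair is a new one of this class, carry the difference at B3LYP/def2-SVP over unchanged; eight times out of ten the difference at B3LYP-D3(BJ)/def2-SVP lies within 1.8 kcal/mol of that; of the 25 ranked pairs the ranking survives in 21; for a single reaction energy the median shift is 6.6 kcal/mol, two times the difference's 1.2 kcal/mol or more; the counts compare one setting with the other and give no verdict on either level.

For this pair the rule is off by 1.2 kcal/mol, a miss within the 1.8 kcal/mol that covers eight pairs in ten; at B3LYP/def2-SVP as at B3LYP-D3(BJ)/def2-SVP, the lower reaction energy belongs to the trifluoromethyl member.

How often such an estimate holds was counted on some computed cases of the class; for further cases it may hold less often.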